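`C[C:7]1(C)[CH2:3][C:2](=O)[N:8]1c1ccccc1F`

What stays put in both reactions is the four-membered ring of N8, C2, C3 and C7, with a carbonyl on C2 and two methyl groups on C7. The 2-fluorophenyl member carries it like this, products included: `C[C:7]1(C)[CH2:3][C:2](=O)[N:8]1c1ccccc1F>>C[C:7](C)=[CH2:3].O=[C:2]=[N:8]c1ccccc1F`. The 4-cyanophenyl member looks like this: `C[C:7]1(C)[CH2:3][C:2](=O)[N:8]1c1ccc(C#N)cc1>>C[C:7](C)=[CH2:3].N#Cc1ccc([N:8]=[C:2]=O)cc1`. Two ring bonds break, C3-C2 and C7-N8. C3-C7 rises to a double bond and N8-C2 rises to a double bond, so the ring falls apart into two molecules, an alkene with its two methyl groups and an isocyanate that keeps the aryl group.

The one thing changed is that aryl group on N8. In one member it is 2-fluorophenyl, with the fluorine on the ring carbon next to the one bound to N8. In the other it is 4-cyanophenyl, with the cyano group on the ring carbon opposite that one. Either way the change sits directly on an atom that loses a bond. N8 is one end of the breaking C7-N8.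

A chemist looking at this swap has a few plain questions. How high is the barrier in each member? At each transition state, how far has C7-N8 gone, and how far has C3-C2 gone, on the other side of the ring? Where does each reaction end?

Now to the energies. What follows is electronic energy at ωB97M-V/def2-TZVP on geometries from B3LYP-D3(BJ)/def2-SVP in the gas phase, with each barrier counted from the reactant at its lowest located minimum, wherever nothing else is named. In the calculation, from the 4-cyanophenyl member to the 2-fluorophenyl member the barrier in electronic energy above the reactant at its lowest located minimum at ωB97M-V/def2-TZVP//B3LYP-D3(BJ)/def2-SVP in the gas phase goes down by 1.2 kcal/mol, from 49.7 kcal/mol to 48.5 kcal/mol.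

Next come the breaking bonds in each transition state, and for these the bond orders are of Wiberg's kind, in the IAO basis and the charges are IAO charges, at B3LYP-D3(BJ)/def2-SVP. The bond to ask about is C7-N8, on the atom that carries the changed group, and the one to set beside it is C3-C2. Member by member, at the transition state of the 2-fluorophenyl member, C3-C2 is less advanced than C7-N8, while C7-N8 is further along than C3-C2 at the transition state of the 4-cyanophenyl member. And where on the path does the saddle point sit? In the calculation, the transition state is late in both members. Bond by bond and atom by atom, the two members are about the same in the share of its change in bond order that C3-C2 has made, the share of its change in bond order that C7-N8 has made, the charge on C3, the charge on C7, the charge on N8 and the charge on C2, all at the transition state.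

That leaves the end of the step, with the two product molecules standing apart. There, the reaction energy in electronic energy between the separate, relaxed molecules of the two sides at ωB97M-V/def2-TZVP//B3LYP-D3(BJ)/def2-SVP in the gas phase for the 4-cyanophenyl member, 21.8 kcal/mol, is higher than that for the 2-fluorophenyl member, 18.6 kcal/mol. A second pair of barriers comes at the end of the comparison, and in the calculation the barrier in electronic energy above the reactant at its lowest located minimum at B3LYP-D3(BJ)/def2-SVP in the gas phase for the 4-cyanophenyl member, 46.7 kcal/mol, and that for the 2-fluorophenyl member, 46.1 kcal/mol, are about the same.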